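Student: Which number do I quote as "the barrier" of the step `Clc1ccc([C@H:8]2[CH:6]=[CH:1][S:7]2)cc1>>Clc1ccc(/[CH:8]=[CH:6]/[CH:1]=[S:7])cc1`?

Tutor: Let's begin with the bonds. S7-C8 breaks. S7-C1 rises to a double bond, C6-C8 rises to a double bond, and C1-C6 drops to a single bond. No bond forms between atoms that were apart. The benzene ring carrying the chlorine stands on C8 and appears in none of these changes. The drawn reactant holds a four-membered ring of one sulfur and three carbons, and the drawn product is an open chain.

As drawn, from left to right, this step is a four-electron ring opening of a 2H-thiete.

So there are things to ask. How high is the saddle point between these two structures? Does its height stay put when the same geometries are given their energies by another method? What does a surrounding solvent do to it? And where does the step lead?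

We need a convention before any number: energies are given in electronic energy at ωB97M-V/def2-TZVP//B3LYP-D3(BJ)/def2-SVP in the gas phase, unless something else is named, and a barrier is counted from the reactant at its lowest located minimum. The calculation gives a 22.2 kcal/mol barrier in electronic energy above the reactant at its lowest located minimum at ωB97M-V/def2-TZVP//B3LYP-D3(BJ)/def2-SVP in the gas phase.

That is one correct number for this saddle point, and there are others. Keep the structures fixed, and let only the method that assigns them an energy change. With the saddle point and the minima on both sides kept as optimised at B3LYP-D3(BJ)/def2-SVP, the barrier in electronic energy above the reactant at its lowest located minimum in the gas phase comes to 14.4 kcal/mol at B3LYP-D3(BJ)/def2-SVP, 13.6 kcal/mol at B3LYP-D3(BJ)/6-31G(d), 18.5 kcal/mol at PBE0-D3(BJ)/def2-SVP and 22.2 kcal/mol at ωB97M-V/def2-TZVP.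

Now take the level of the geometries themselves as the reference for each comparison. In electronic energy in the gas phase, the change from B3LYP-D3(BJ)/def2-SVP to B3LYP-D3(BJ)/6-31G(d)//B3LYP-D3(BJ)/def2-SVP moves the barrier, counted from the reactant at its lowest located minimum, by 0.8 kcal/mol, which counts as about the same. Next, in electronic energy in the gas phase, the change from B3LYP-D3(BJ)/def2-SVP to PBE0-D3(BJ)/def2-SVP//B3LYP-D3(BJ)/def2-SVP raises the barrier, counted from the reactant at its lowest located minimum, by 4.1 kcal/mol.

The medium comes last. Going from the gas phase to a conductor-like polarizable continuum model of acetonitrile at B3LYP-D3(BJ)/def2-SVP, in electronic energy, lowers the barrier, counted from the reactant at its lowest located minimum, by 1.6 kcal/mol, and going from the gas phase to the SMD (solvation model based on density) continuum model of acetonitrile at B3LYP-D3(BJ)/def2-SVP, in electronic energy, lowers the barrier, counted from the reactant at its lowest located minimum, by 1.7 kcal/mol. For the second solvent, going from the gas phase to a conductor-like polarizable continuum model of toluene at B3LYP-D3(BJ)/def2-SVP, in electronic energy, moves the barrier, counted from the reactant at its lowest located minimum, by 0.8 kcal/mol, which counts as about the same, and going from the gas phase to the SMD (solvation model based on density) continuum model of toluene at B3LYP-D3(BJ)/def2-SVP, in electronic energy, moves the barrier, counted from the reactant at its lowest located minimum, by 1.0 kcal/mol, which counts as about the same.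

Where does the step lead? Its end point is the open chain `[S:7]=[CH:1]/[CH:6]=[CH:8]/c1ccc(Cl)cc1`, with S7 doubly bonded to C1. This step has a reaction energy of -13.0 kcal/mol in electronic energy between the minima at the two ends of the path at B3LYP-D3(BJ)/def2-SVP in the gas phase. Beside it stands a reaction energy of -4.8 kcal/mol in electronic energy between the minima at the two ends of the path at ωB97M-V/def2-TZVP//B3LYP-D3(BJ)/def2-SVP in the gas phase.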